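`Fc1ccccc1[C:1]#[N+:7][S-:4].COC[C:2]#[CH:3]>>COC[c:2]1[s:4][n:7][c:1](-c2ccccc2F)[cH:3]1`

`Fc1ccccc1[C:1]#[N+:7][S-:4].c1csc([C:2]#[CH:3])c1>>Fc1ccccc1-[c:1]1[n:7][s:4][c:2](-c2cccs2)[cH:3]1`

The pair shown is made of two reactions of a single class: from left to right as drawn, a 1,3-dipolar cycloaddition of a nitrile sulfide to an alkyne each time.

Same in the methoxymethyl member and the 2-thienyl member: the left-hand side holds two molecules, and one of them is the identical nitrile sulfide. Its carbon C1 carries an ortho-fluorophenyl group and is triply bonded to N7, and N7 is bonded to the terminal sulfur S4; N7 has a formal plus charge, S4 a formal minus charge. The other molecule in each member is a terminal alkyne, C2 triply bonded to C3, with hydrogen on C3. The right-hand side is a single neutral molecule with a five-membered ring. That ring runs S4, N7, C1, C3, C2 and back to S4. Two bonds are new on the right, the same two in both members: C1-C3 and S4-C2. C1-N7 is drawn triple on the left and double on the right, C3-C2 triple on the left and double on the right, and the formal charges on N7 and S4 are gone. The one group changed sits on C2: a methoxymethyl group, attached through its methylene carbon, in the methoxymethyl member, and a 2-thienyl group, attached through the ring carbon next to the thiophene sulfur, in the 2-thienyl member. On the left it is a substituent on the alkyne carbon C2. On the right it stands on the ring carbon C2, directly on an atom of the new S4-C2 bond and next to C3.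

Both reaction energies are defined alike: the difference between the separate, relaxed molecules of the two sides, with the left-hand side subtracted; two reaction energies within 1.0 kcal/mol of each other are too close to call; otherwise the more negative one is named as the lower; what is compared throughout is the reaction energy at B3LYP-D3(BJ)/def2-SVP in the gas phase; structures are not part of the comparison: reactants and products are those of B3LYP-D3(BJ)/def2-SVP, and so are the harmonic frequencies; in the free energies the temperature is 298.15 K and each molecule is an ideal gas at 1 atm; where two molecules become one, the free motion of two is traded for vibration in one, and the entropy so lost puts the reaction energy in free energy above the electronic one.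

The methoxymethyl member's reaction energy in electronic energy amounts to -83.3 kcal/mol, the 2-thienyl member's to -81.8 kcal/mol; the methoxymethyl member's reaction energy is the lower of the two, by 1.5 kcal/mol.

In free energy, -65.6 kcal/mol is computed as the reaction energy of the methoxymethyl member, -64.7 kcal/mol as that of the 2-thienyl member; neither is named as the lower, since 0.9 kcal/mol is too close to call.

Subtracting the methoxymethyl member's reaction energy from the 2-thienyl member's gives the energy of a formal exchange: the 2-thienyl member's reaction forwards, the methoxymethyl member's backwards.

As the kind of energy changes, the methoxymethyl member's reaction energy shifts by +17.7 kcal/mol, the 2-thienyl member's by +17.1 kcal/mol; the difference between the two changes by 0.6 kcal/mol, from +1.5 kcal/mol to +0.9 kcal/mol.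

From 281 reactions of this class 363 pairs were formed and counted: 0.3 kcal/mol is the median size of a difference's change, 16.9 kcal/mol that of a reaction energy's shift; in eight pairs out of ten the change is 0.8 kcal/mol or less; a lower member can be named in electronic energy in 186 pairs: in free energy the same member is lower in 170, the other in none, and the call is too close in 16; this pair is part of that count.

In the case of one more pair from this class, take the difference in free energy to be its value in electronic energy: within 0.8 kcal/mol of that value eight times out of ten; the lower member stays the lower in 170 of 186 pairs that can be ranked; one reaction energy alone shifts by 16.9 kcal/mol in the median, at least double the 0.3 kcal/mol of a difference; what is measured is the change of the kind of energy, not the error of the harmonic treatment.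

Carried over unchanged, this pair's difference would be off by 0.6 kcal/mol, within the 0.8 kcal/mol allowed; the ranking that can be given in electronic energy, with the methoxymethyl member lower, is too close to call in free energy.

How often such an estimate holds was counted on some computed cases of the class; for further cases it may hold less often.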